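`COC(=O)[N-:9][N+:6](C)=[CH2:7].C[Se][CH:5]=[CH2:2]`

Two bonds have to be made here, C7-C2 and N9-C5. Two others have to give up order: C7-N6 drops to a single bond, and so does C2-C5. None has to break. Write the step out and you can follow every label: `COC(=O)[N-:9][N+:6](C)=[CH2:7].C[Se][CH:5]=[CH2:2]>>COC(=O)[N:9]1[N:6](C)[CH2:7][CH2:2][C@@H:5]1[Se]C`.

What are the partners? In `[CH2:7]=[N+:6](C)[N-:9]C(=O)OC`, C7 is the methylene end on N6, and N9 carries the ester group. In `[CH2:2]=[CH:5][Se]C`, C5 carries the selenium atom with its methyl group, and C2 is the bare methylene end. So C7 joins C2, N9 joins C5, and the chain closes on itself. The product `COC(=O)N1[C@@H]([Se]C)CCN1C` holds a five-membered ring.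

The calculation locates an exo transition state for this step. How high is its barrier? Is that one number or several? Which kind of energy do you quote, and which level of theory?

Unless something else is named, an energy here is an electronic energy at ωB97M-V/def2-TZVP on geometries from B3LYP-D3(BJ)/def2-SVP in the gas phase, and a barrier is counted from the separated molecules. In the calculation, the exo saddle point has a barrier in electronic energy above the separated molecules at ωB97M-V/def2-TZVP//B3LYP-D3(BJ)/def2-SVP in the gas phase that comes to 7.5 kcal/mol.

Now walk through the kinds of energy. Zero-point energy is the vibrational energy that a molecule keeps even in its lowest state. Count it in and the step has a barrier in electronic energy with zero-point energy above the separated molecules at ωB97M-V/def2-TZVP//B3LYP-D3(BJ)/def2-SVP in the gas phase that comes to 8.7 kcal/mol. And at the level of the geometries? Going from electronic energy to electronic energy with zero-point energy at B3LYP-D3(BJ)/def2-SVP in the gas phase raises the barrier, counted from the separated molecules, by 1.2 kcal/mol.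

Next comes enthalpy, with a barrier in enthalpy above the separated molecules at ωB97M-V/def2-TZVP//B3LYP-D3(BJ)/def2-SVP in the gas phase that comes to 8.3 kcal/mol. Seen from the level of the geometries, going from electronic energy to enthalpy at B3LYP-D3(BJ)/def2-SVP in the gas phase moves the barrier, counted from the separated molecules, by 0.9 kcal/mol, which counts as about the same.

Now to free energy, where the step has a barrier in free energy (harmonic, 1 atm) above the separated molecules at ωB97M-V/def2-TZVP//B3LYP-D3(BJ)/def2-SVP in the gas phase that comes to 21.0 kcal/mol. Again from the level of the geometries, going from electronic energy to free energy (harmonic, 1 atm) at B3LYP-D3(BJ)/def2-SVP in the gas phase raises the barrier, counted from the separated molecules, by 13.5 kcal/mol.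

What about the low modes? Treat them apart and you read a barrier in free energy (low modes after Grimme, 1 atm) above the separated molecules at ωB97M-V/def2-TZVP//B3LYP-D3(BJ)/def2-SVP in the gas phase that comes to 22.1 kcal/mol. Beside it stands the matching shift: going from electronic energy to free energy (low modes after Grimme, 1 atm) at B3LYP-D3(BJ)/def2-SVP in the gas phase raises the barrier, counted from the separated molecules, by 14.6 kcal/mol.

And the standard state? Change it and the saddle point has a barrier in free energy (harmonic, 1 M) above the separated molecules at ωB97M-V/def2-TZVP//B3LYP-D3(BJ)/def2-SVP in the gas phase that comes to 19.1 kcal/mol. With the low modes treated apart as well, the step has a barrier in free energy (low modes after Grimme, 1 M) above the separated molecules at ωB97M-V/def2-TZVP//B3LYP-D3(BJ)/def2-SVP in the gas phase that comes to 20.2 kcal/mol. For the first of these, going from electronic energy to free energy (harmonic, 1 M) at B3LYP-D3(BJ)/def2-SVP in the gas phase raises the barrier, counted from the separated molecules, by 11.7 kcal/mol. For the second, going from electronic energy to free energy (low modes after Grimme, 1 M) at B3LYP-D3(BJ)/def2-SVP in the gas phase raises the barrier, counted from the separated molecules, by 12.7 kcal/mol.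

Now hold the structures and swap the level of theory. What do the five levels give? Keeping the structures of the saddle point and of the minima on both sides as B3LYP-D3(BJ)/def2-SVP gave them, the barrier in electronic energy above the separated molecules in the gas phase is 1.5 kcal/mol at B3LYP-D3(BJ)/def2-SVP, 1.3 kcal/mol at B3LYP-D3(BJ)/6-31G(d), 8.7 kcal/mol at M06-2X/def2-TZVP, 0.6 kcal/mol at PBE0-D3(BJ)/def2-SVP and 7.5 kcal/mol at ωB97M-V/def2-TZVP.

Set each one beside the level of the geometries. To begin with, in electronic energy in the gas phase, the change from B3LYP-D3(BJ)/def2-SVP to B3LYP-D3(BJ)/6-31G(d)//B3LYP-D3(BJ)/def2-SVP moves the barrier, counted from the separated molecules, by 0.2 kcal/mol, which counts as about the same. Next, in electronic energy in the gas phase, the change from B3LYP-D3(BJ)/def2-SVP to PBE0-D3(BJ)/def2-SVP//B3LYP-D3(BJ)/def2-SVP moves the barrier, counted from the separated molecules, by 0.9 kcal/mol, which counts as about the same. Finally, in electronic energy in the gas phase, the change from B3LYP-D3(BJ)/def2-SVP to M06-2X/def2-TZVP//B3LYP-D3(BJ)/def2-SVP raises the barrier, counted from the separated molecules, by 7.2 kcal/mol.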